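`CC(C)=[C:8]1[O:1][C:2](=O)[C@H:6]1c1ccoc1`

Two methyl groups stand on the outer carbon of the double bond at C8, and a furan ring, joined through its beta carbon, stands on C6 beside one hydrogen: `CC(C)=[C:8]1[O:1][C:2](=O)[C@H:6]1c1ccoc1>>CC(C)=[C:8]=[O:1].O=[C:2]=[CH:6]c1ccoc1`. As drawn, from left to right, this step is a [2+2] cycloreversion of a 4-alkylidene beta-lactone to two ketenes.

The reactant has one ring of four atoms, with C8, O1, C2 and C6 in that order round it. C8 is the alkene carbon of this ring: it is bonded to O1 and to C6, and its double bond runs out of the ring to the carbon with the two methyl groups. O1 is the ring oxygen, singly bonded to C8 and to C2. C2 is the carbonyl carbon of the ring ester and bears its own oxygen outside the ring. C6 is the one saturated ring carbon, with its hydrogen and the furan, and it is the stereocentre of the molecule as drawn. The furan takes no part in the bonds that change.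

Two ring bonds break, C6-C8 and C2-O1, and they lie opposite each other across the ring. The ring opens into two molecules. In dimethylketene, `CC(C)=[C:8]=[O:1]`, O1-C8 rises to a double bond, and C8 now bears two double bonds, one to O1 and one to the carbon with the two methyl groups. In the other ketene, `O=[C:2]=[CH:6]c1ccoc1`, C6-C2 rises to a double bond, C2 keeps its carbonyl oxygen, and C6 keeps its hydrogen and the furan but is no longer a stereocentre.

Electronic energies in the gas phase, barriers from the reactant at its lowest located minimum; both levels on geometries from B3LYP-D3(BJ)/def2-SVP. From M06-2X/def2-TZVP to ωB97M-V/def2-TZVP this step's barrier goes from 55.0 kcal/mol to 55.9 kcal/mol: by +0.9 kcal/mol. The class's own record, 55 steps computed alike: a median move of +0.5 kcal/mol, eight of ten from +0.1 kcal/mol to +1.0 kcal/mol: this step lies inside that span. The class's median move, +0.5 kcal/mol, is small: what counts on a next step of this class computed alike is the allowance: the barrier at M06-2X/def2-TZVP with the median added came within 0.5 kcal/mol of the barrier at ωB97M-V/def2-TZVP in eight of ten or more of these steps. This step's own sum, 55.5 kcal/mol, misses its barrier at ωB97M-V/def2-TZVP by 0.4 kcal/mol: within the allowance; with nothing added the two barriers lie 0.9 kcal/mol apart; this step is itself among the 55 steps counted.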